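We begin at the reactant end of the path, where every bond stands as drawn. On the board we write the whole step: `CC(C)(C)/[CH:2]=[CH:4]/[CH2:3][O:9][C:1](C)=[NH:8]>>CC(C)(C)[C@H:2]([NH:8][C:1](C)=[O:9])[CH:4]=[CH2:3]`. The step drawn here, read from left to right, is a [3,3]-sigmatropic rearrangement of an allylic imidate to an amide (the Overman type).

Let us read the left-hand side along its chain, taking our time. C2 carries the tert-butyl group and is double-bonded to C4. C4 is joined to C3, a methylene carbon. C3 is joined to O9, and O9 to C1. C1 carries a methyl group and is double-bonded to N8. So the chain runs C2, C4, C3, O9, C1, N8, and its two ends are C2 and N8. On the right-hand side those two ends are bonded to each other, C3 has lost its oxygen and stands at the end of a carbon-carbon double bond, and C1 carries its double bond to O9.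

A convention for the board: charges are IAO charges and bond orders are Wiberg bond orders in the IAO basis. Now we can name the changes. N8-C2 forms and O9-C3 breaks. In the same step, C4-C2 drops to a single bond and C3-C4 rises to a double bond. N8-C1 drops to a single bond and C1-O9 rises to a double bond.

One more convention, for the energies: unless the sentence names something else, read every energy as electronic energy at B3LYP-D3(BJ)/def2-SVP in the gas phase and every barrier as measured from the minimum at the reactant end of the path. Along the path the bonds change in one stage.

We keep our eyes on N8-C2 and O9-C3 and walk out along the path from the reactant end. In the calculation, at 27% of the stretch of the path in which the bonds change, the electronic energy at B3LYP-D3(BJ)/def2-SVP in the gas phase is 32.4 kcal/mol above the minimum at the reactant end of the path, with N8-C2 at 2.29 Å (bond order 0.17), O9-C3 at 1.78 Å (0.60).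

At the saddle point the reacting atoms form a ring of six atoms, and its shape is a chair. Where does the transition state lie? The transition state lies at 42% of the stretch of the path in which the bonds change.

And how far have the forming and breaking bonds come there, by bond order? The two forming and breaking bonds have made 45% of their change in bond order at the transition state, on average: by that measure (under 40% early, over 60% late) it is central; where it lies on the way, in per cent of the stretch, is another measure.

How high does that saddle point stand? The calculation gives a barrier of 35.2 kcal/mol above the minimum at the reactant end of the path, in electronic energy at B3LYP-D3(BJ)/def2-SVP in the gas phase. Beside it stands a barrier of 39.9 kcal/mol above the minimum at the reactant end of the path, in electronic energy at ωB97M-V/def2-TZVP//B3LYP-D3(BJ)/def2-SVP in the gas phase.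

We turn back to N8-C2 and O9-C3, now on the product side of the saddle point. On that side, at 97% of the stretch of the path in which the bonds change, the electronic energy at B3LYP-D3(BJ)/def2-SVP in the gas phase is 10.4 kcal/mol above the minimum at the reactant end of the path, with N8-C2 at 1.60 Å (bond order 0.89), O9-C3 at 2.40 Å (0.04).

The point at 97% of that stretch is not the path's end: its energy stands 25.7 kcal/mol above the minimum at the product end of the path. For the step as drawn, the calculation gives a reaction energy that comes to -15.3 kcal/mol between the minima at the two ends of the path, in electronic energy at B3LYP-D3(BJ)/def2-SVP in the gas phase.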